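In the alkyne `COc1ccc(C[C:4]#[CH:6])cc1`, C4 carries a methylene group that leads to a benzene ring with a methoxy group in the para position, and C6 carries only a hydrogen. In nitrous oxide, `[N-:9]=[N+:8]=[O:7]`, O7 and N9 are the two ends of a chain of three atoms, with N8 between them; N8 bears the formal positive charge and N9 the formal negative charge, and neither end has a substituent. The reaction is drawn as `[N-:9]=[N+:8]=[O:7].COc1ccc(C[C:4]#[CH:6])cc1>>COc1ccc(C[c:4]2[o:7][n:8][n:9][cH:6]2)cc1`. O7-C4 and N9-C6 are the two new bonds, and they close a five-membered ring of C4, O7, N8, N9 and C6, with the methylene group on C4 and the hydrogen on C6. The step drawn here, read from left to right, is a 1,3-dipolar cycloaddition of nitrous oxide to an alkyne.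

The saddle point and the minima on both sides were optimised at B3LYP-D3(BJ)/def2-SVP in the gas phase. At the saddle point the reacting atoms form a ring of five atoms. Every other level is a single point on those structures. What height does the barrier have at the level of the geometry? What does each other level give for it? What reaction energy belongs to each level, and how far does each barrier lie from that of the geometry's own level?

Throughout, energies are given in electronic energy at B3LYP-D3(BJ)/def2-SVP in the gas phase, unless something else is named, and a barrier is counted from the separated molecules. The step has to cross a barrier of 22.0 kcal/mol in electronic energy above the separated molecules at B3LYP-D3(BJ)/def2-SVP in the gas phase. Two further levels share the basis set of that level. The first of them yields a barrier of 22.7 kcal/mol in electronic energy above the separated molecules at PBE0-D3(BJ)/def2-SVP//B3LYP-D3(BJ)/def2-SVP in the gas phase. The second yields a barrier of 26.9 kcal/mol in electronic energy above the separated molecules at ωB97X-D/def2-SVP//B3LYP-D3(BJ)/def2-SVP in the gas phase. Two levels use other basis sets. One of these yields a barrier of 27.9 kcal/mol in electronic energy above the separated molecules at M06-2X/6-311+G(d,p)//B3LYP-D3(BJ)/def2-SVP in the gas phase. The other yields a barrier of 27.9 kcal/mol in electronic energy above the separated molecules at ωB97M-V/def2-TZVP//B3LYP-D3(BJ)/def2-SVP in the gas phase.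

The two ends of the step are the next question, and the levels come in the same order. The step carries a -47.4 kcal/mol reaction energy in electronic energy between the separate, relaxed molecules of the two sides at B3LYP-D3(BJ)/def2-SVP in the gas phase. The first level on the shared basis set yields a -53.2 kcal/mol reaction energy in electronic energy between the separate, relaxed molecules of the two sides at PBE0-D3(BJ)/def2-SVP//B3LYP-D3(BJ)/def2-SVP in the gas phase. The second yields a -50.9 kcal/mol reaction energy in electronic energy between the separate, relaxed molecules of the two sides at ωB97X-D/def2-SVP//B3LYP-D3(BJ)/def2-SVP in the gas phase. Of the two levels with other basis sets, one yields a -47.4 kcal/mol reaction energy in electronic energy between the separate, relaxed molecules of the two sides at M06-2X/6-311+G(d,p)//B3LYP-D3(BJ)/def2-SVP in the gas phase. The other yields a -48.0 kcal/mol reaction energy in electronic energy between the separate, relaxed molecules of the two sides at ωB97M-V/def2-TZVP//B3LYP-D3(BJ)/def2-SVP in the gas phase.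

What remains is the difference of each barrier from the value at the level of the geometry. For the first level on the shared basis set, set against B3LYP-D3(BJ)/def2-SVP, PBE0-D3(BJ)/def2-SVP//B3LYP-D3(BJ)/def2-SVP moves the barrier, counted from the separated molecules, by 0.7 kcal/mol, which counts as about the same, both in electronic energy in the gas phase. For the second, set against B3LYP-D3(BJ)/def2-SVP, ωB97X-D/def2-SVP//B3LYP-D3(BJ)/def2-SVP raises the barrier, counted from the separated molecules, by 4.9 kcal/mol, both in electronic energy in the gas phase. Of the levels with other basis sets, the first comes next: set against B3LYP-D3(BJ)/def2-SVP, M06-2X/6-311+G(d,p)//B3LYP-D3(BJ)/def2-SVP raises the barrier, counted from the separated molecules, by 5.9 kcal/mol, both in electronic energy in the gas phase. Finally, set against B3LYP-D3(BJ)/def2-SVP, ωB97M-V/def2-TZVP//B3LYP-D3(BJ)/def2-SVP raises the barrier, counted from the separated molecules, by 5.9 kcal/mol, both in electronic energy in the gas phase.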